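`C#[C:7]/[N+:6]([C-:2]=C)=[C:8](/C)O`

Two bonds carry this step. C2-C7 forms and N6-C7 breaks, which turns `C#[C:7]/[N+:6]([C-:2]=C)=[C:8](/C)O` into `C#[C:7][C:2](=C)/[N:6]=[C:8](\C)O`.

What do the drawn structures say about the atoms involved? In the reactant, N6 bears a formal positive charge and holds three carbon neighbours: the ethynyl carbon C7, the vinyl carbon C2 with its formal negative charge, and C8, which carries a methyl group and a hydroxyl group. In the product both formal charges are gone. The ethynyl group now stands on C2, and N6 keeps only C2 and C8 as neighbours. The ethynyl group has therefore moved from the nitrogen to the carbon next to it.

What shape does the saddle point take? C7 leaves N6 and arrives at C2 while N6 and C2 stay joined, so the reacting atoms C2, N6 and C7 form a ring of three atoms at the saddle point.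

Where do the geometries come from, and how are the energies counted? The saddle point and the minima on both sides were optimised at B3LYP-D3(BJ)/def2-SVP, and each other level enters as a single point on those structures. For the energies, barriers are counted from the minimum at the reactant end of the path; unless something else is named they are given in electronic energy, in the gas phase, at B3LYP-D3(BJ)/def2-SVP.

How high is the climb, and how does its value move when the level is changed? The dispersion term comes up as the opening item: at B3LYP-D3(BJ)/def2-SVP, in electronic energy, the D3(BJ) dispersion term moves the barrier, counted from the minimum at the reactant end of the path, by 0.5 kcal/mol, which counts as about the same.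

What happens on passing to the next level? The calculation gives that going from B3LYP-D3(BJ)/def2-SVP to M06-2X/def2-TZVP//B3LYP-D3(BJ)/def2-SVP, in electronic energy in the gas phase, raises the barrier, counted from the minimum at the reactant end of the path, by 4.4 kcal/mol.

And on passing to the remaining level? Here the calculation gives that going from B3LYP-D3(BJ)/def2-SVP to ωB97M-V/def2-TZVP//B3LYP-D3(BJ)/def2-SVP, in electronic energy in the gas phase, raises the barrier, counted from the minimum at the reactant end of the path, by 5.7 kcal/mol.

What are the barriers themselves, level by level? According to the calculation, with the saddle point and the minima on both sides kept as optimised at B3LYP-D3(BJ)/def2-SVP, the barrier in electronic energy above the minimum at the reactant end of the path in the gas phase comes to 24.1 kcal/mol at B3LYP-D3(BJ)/def2-SVP, 23.6 kcal/mol at B3LYP/def2-SVP, 28.5 kcal/mol at M06-2X/def2-TZVP and 29.8 kcal/mol at ωB97M-V/def2-TZVP.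

What does the step release or cost between its two minima? At the level of the geometries the calculation gives a -66.7 kcal/mol reaction energy in electronic energy between the minima at the two ends of the path at B3LYP-D3(BJ)/def2-SVP in the gas phase. With the dispersion term left out it gives a -66.8 kcal/mol reaction energy in electronic energy between the minima at the two ends of the path at B3LYP/def2-SVP//B3LYP-D3(BJ)/def2-SVP in the gas phase. The next single point gives a -67.4 kcal/mol reaction energy in electronic energy between the minima at the two ends of the path at M06-2X/def2-TZVP//B3LYP-D3(BJ)/def2-SVP in the gas phase. The remaining single point gives a -68.3 kcal/mol reaction energy in electronic energy between the minima at the two ends of the path at ωB97M-V/def2-TZVP//B3LYP-D3(BJ)/def2-SVP in the gas phase.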